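`Fc1ccccc1[C:2]#[N+:6][S-:4].C[C:9](C)=[CH2:3]`

The nitrile carbon C2 carries a fluorophenyl group, with the fluorine ortho to C2, and a triple bond to N6. N6 in turn holds the terminal sulfur S4, and the drawing gives N6 the formal positive charge and S4 the formal negative one. In the alkene `[CH2:3]=[C:9](C)C`, C9 carries two methyl groups and C3 is a bare methylene end. With labels on the reacting atoms, the step reads `Fc1ccccc1[C:2]#[N+:6][S-:4].C[C:9](C)=[CH2:3]>>C[C:9]1(C)[S:4][N:6]=[C:2](c2ccccc2F)[CH2:3]1`. Two new bonds form: C2-C3 joins the nitrile carbon to the methylene end, and S4-C9 joins sulfur to the carbon with the methyl groups. C3-C9 drops to a single bond, and C2-N6 drops to a double bond. The product `CC1(C)CC(c2ccccc2F)=NS1` holds a five-membered ring in which sulfur and nitrogen stand side by side. The step drawn here, read from left to right, is a 1,3-dipolar cycloaddition of a nitrile sulfide to an alkene.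

How high is the climb to the saddle point? The forecaster reasoned that the nitrile sulfide was a high-energy, weakly bound dipole. It expected a low barrier on those grounds. The forecaster also expected a strongly downhill step because two pi bonds were traded for two sigma bonds and the fragile dipole was consumed.

What follows is electronic energy at ωB97M-V/def2-TZVP on geometries from B3LYP-D3(BJ)/def2-SVP in the gas phase wherever nothing else is named, with each barrier counted from the separated molecules. The calculation gives a barrier of 11.5 kcal/mol in electronic energy above the separated molecules at ωB97M-V/def2-TZVP//B3LYP-D3(BJ)/def2-SVP in the gas phase. The blind forecast of 12.0 kcal/mol for the barrier in electronic energy above the separated molecules at ωB97M-V/def2-TZVP//B3LYP-D3(BJ)/def2-SVP in the gas phase came out 0.5 kcal/mol too high, which counts as a hit.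

Does the number change with the point where the count begins? The same saddle point then carries a barrier of 16.9 kcal/mol in electronic energy above the complex of the two partners at ωB97M-V/def2-TZVP//B3LYP-D3(BJ)/def2-SVP in the gas phase. Counted from the complex of the two partners the barrier in electronic energy at B3LYP-D3(BJ)/def2-SVP in the gas phase is 7.4 kcal/mol higher than counted from the separated molecules. Keep basis-set superposition in mind: with a double-zeta basis, partners that sit close use each other's basis functions, so the complex and the saddle point both come out a few kcal/mol too low relative to the separated molecules.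

The next thing to vary is the level of theory, with the structures left untouched. With the saddle point and the minima on both sides kept as optimised at B3LYP-D3(BJ)/def2-SVP, the barrier in electronic energy above the separated molecules in the gas phase comes to 6.7 kcal/mol at B3LYP-D3(BJ)/def2-SVP, 12.9 kcal/mol at M06-2X/def2-TZVP, 12.5 kcal/mol at ωB97X-D/6-311+G(d,p), 10.7 kcal/mol at ωB97X-D/def2-SVP and 11.5 kcal/mol at ωB97M-V/def2-TZVP. Each further level can then be set against the starting one. Set against B3LYP-D3(BJ)/def2-SVP, M06-2X/def2-TZVP//B3LYP-D3(BJ)/def2-SVP raises the barrier, counted from the separated molecules, by 6.2 kcal/mol, both in electronic energy in the gas phase. In the same comparison, set against B3LYP-D3(BJ)/def2-SVP, ωB97X-D/6-311+G(d,p)//B3LYP-D3(BJ)/def2-SVP raises the barrier, counted from the separated molecules, by 5.9 kcal/mol, both in electronic energy in the gas phase. Finally, set against B3LYP-D3(BJ)/def2-SVP, ωB97X-D/def2-SVP//B3LYP-D3(BJ)/def2-SVP raises the barrier, counted from the separated molecules, by 4.0 kcal/mol, both in electronic energy in the gas phase.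

Where does the step lead? The step has a reaction energy in electronic energy between the separate, relaxed molecules of the two sides at ωB97M-V/def2-TZVP//B3LYP-D3(BJ)/def2-SVP in the gas phase that comes to -51.9 kcal/mol. The blind forecast of -50.0 kcal/mol for the reaction energy in electronic energy between the separate, relaxed molecules of the two sides at ωB97M-V/def2-TZVP//B3LYP-D3(BJ)/def2-SVP in the gas phase came out 1.9 kcal/mol too high, which counts as a hit. The path shows a reaction energy in electronic energy between the minima at the two ends of the path at ωB97M-V/def2-TZVP//B3LYP-D3(BJ)/def2-SVP in the gas phase that comes to -43.6 kcal/mol. The same path also shows a reaction energy in electronic energy between the minima at the two ends of the path at B3LYP-D3(BJ)/def2-SVP in the gas phase that comes to -33.5 kcal/mol.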